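Ring first: `CCC[C:9]1=[C:2](C)[CH2:7]S[CH2:5]1>>CCC[c:9]1[c:2](C)[cH:7]s[cH:5]1.[H][H]`. The propyl group sits on C9 and the methyl group on C2, the two carbons of the ring double bond. C9 is bonded to C5 and C2 to C7, so each alkyl group stands next to a carbon that gives up a hydrogen. Sulfur is bonded to both C5 and C7. H7-C7 and C5-H5 break, and H7-H5 forms. In the ring, C7-C2 and C9-C5 gain double-bond character and C2-C9 drops to a single bond. The ring product is the thiophene `CCCc1cscc1C`. The step drawn here, read from left to right, is a loss of dihydrogen from a five-membered ring (a 1,4-elimination across the ring).

The forecaster reasoned that the alkyl groups should shift the barrier and the reaction energy only slightly because it mistakenly took them to stand remote from the hydrogens, though they sit on the carbons next to those that lose hydrogen. The forecaster reasoned that two strong carbon-hydrogen bonds would have to break substantially before the new hydrogen-hydrogen bond and the gain from the aromatic ring develop. It expected the two hydrogens to approach bonding distance while still attached to carbons across the ring. The forecaster judged that a sulfur ring of this size should sit at the upper end of the range for such steps. For the reaction energy, the forecaster argued that swapping the carbon-hydrogen bonds lost for the new hydrogen-hydrogen bond should cost energy. It expected the new thiophene ring to repay part of that cost and the electronic energy to end uphill.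

Over to the calculation. What follows is electronic energy at ωB97M-V/def2-TZVP on geometries from B3LYP-D3(BJ)/def2-SVP in the gas phase, with each barrier counted from the reactant at its lowest located minimum, wherever nothing else is named. The saddle point comes out with a barrier of 63.7 kcal/mol at ωB97M-V/def2-TZVP//B3LYP-D3(BJ)/def2-SVP in the gas phase, in electronic energy, above the reactant at its lowest located minimum. The blind forecast of 46.0 kcal/mol for the barrier in electronic energy above the reactant at its lowest located minimum at ωB97M-V/def2-TZVP//B3LYP-D3(BJ)/def2-SVP in the gas phase came out 17.7 kcal/mol too low.

Next question: how far does the method move that figure? The barrier in electronic energy above the reactant at its lowest located minimum in the gas phase, always with the saddle point and the minima on both sides as optimised at B3LYP-D3(BJ)/def2-SVP, comes to 60.5 kcal/mol at B3LYP-D3(BJ)/def2-SVP, 64.6 kcal/mol at B3LYP-D3(BJ)/6-31G(d), 66.2 kcal/mol at M06-2X/6-311+G(d,p) and 63.7 kcal/mol at ωB97M-V/def2-TZVP. Keep the two shifts as well. Set against B3LYP-D3(BJ)/def2-SVP, B3LYP-D3(BJ)/6-31G(d)//B3LYP-D3(BJ)/def2-SVP raises the barrier, counted from the reactant at its lowest located minimum, by 4.1 kcal/mol; both barriers are in electronic energy in the gas phase. Likewise, set against B3LYP-D3(BJ)/def2-SVP, M06-2X/6-311+G(d,p)//B3LYP-D3(BJ)/def2-SVP raises the barrier, counted from the reactant at its lowest located minimum, by 5.7 kcal/mol; both barriers are in electronic energy in the gas phase.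

Now where the step leads. The step ends with a 15.9 kcal/mol reaction energy at ωB97M-V/def2-TZVP//B3LYP-D3(BJ)/def2-SVP in the gas phase, in electronic energy, between the minima at the two ends of the path. The same two ends show a 15.5 kcal/mol reaction energy at B3LYP-D3(BJ)/def2-SVP in the gas phase, in electronic energy, between the minima at the two ends of the path. The two sides show a 16.8 kcal/mol reaction energy at ωB97M-V/def2-TZVP//B3LYP-D3(BJ)/def2-SVP in the gas phase, in electronic energy, between the separate, relaxed molecules of the two sides. The blind forecast of 9.0 kcal/mol for the reaction energy in electronic energy between the separate, relaxed molecules of the two sides at ωB97M-V/def2-TZVP//B3LYP-D3(BJ)/def2-SVP in the gas phase came out 7.8 kcal/mol too low.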